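`C/[N:3]=[C:6](\c1cc(F)cc(F)c1)[O:2][c:4]1ccccc1`

Notes to self on this aryl shift. C4-N3 has to form and C4-O2 has to break: the phenyl ring, attached through C4, changes its partner from O2 to N3. In the same step O2-C6 rises to a double bond and C6-N3 drops to a single bond. The reactant is `C/[N:3]=[C:6](/[O:2][c:4]1ccccc1)c1cc(F)cc(F)c1`. There N3 carries the methyl group and is double-bonded to C6, while O2 links C6 to the phenyl ring. The product is the amide `C[N:3]([C:6](=[O:2])c1cc(F)cc(F)c1)[c:4]1ccccc1`, where N3 holds the methyl group, the phenyl ring and the carbonyl carbon C6. The ring with the two fluorines stays on C6 throughout, and nothing leaves the molecule: one species goes in, one comes out.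

The saddle point and the minima on both sides were optimised at B3LYP-D3(BJ)/def2-SVP, and every other level here is a single point on those geometries. What is open: how high is the saddle point above the reactant at the level that found it, what reaction energy goes with it, and how far do both numbers differ from level to level?

What follows is electronic energy at B3LYP-D3(BJ)/def2-SVP in the gas phase wherever nothing else is named, with each barrier counted from the reactant at its lowest located minimum. For the climb the calculation gives a barrier in electronic energy above the reactant at its lowest located minimum at B3LYP-D3(BJ)/def2-SVP in the gas phase that comes to 40.3 kcal/mol. The step as a whole carries a -22.4 kcal/mol reaction energy in electronic energy between the separate, relaxed molecules of the two sides at B3LYP-D3(BJ)/def2-SVP in the gas phase.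

Now the other levels, one at a time. Closest by name is the level where only the basis set changes. What does the barrier come to once the basis set is swapped? On those same geometries the calculation yields a barrier in electronic energy above the reactant at its lowest located minimum at B3LYP-D3(BJ)/def2-TZVP//B3LYP-D3(BJ)/def2-SVP in the gas phase that comes to 40.2 kcal/mol. Set against B3LYP-D3(BJ)/def2-SVP, B3LYP-D3(BJ)/def2-TZVP//B3LYP-D3(BJ)/def2-SVP moves the barrier, counted from the reactant at its lowest located minimum, by 0.0 kcal/mol, which counts as about the same, both in electronic energy in the gas phase. For the two ends of the step, the same structures give a -21.0 kcal/mol reaction energy in electronic energy between the separate, relaxed molecules of the two sides at B3LYP-D3(BJ)/def2-TZVP//B3LYP-D3(BJ)/def2-SVP in the gas phase.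

Next, keep that basis set and change the functional. What is the barrier now? The calculation arrives at a barrier in electronic energy above the reactant at its lowest located minimum at ωB97M-V/def2-TZVP//B3LYP-D3(BJ)/def2-SVP in the gas phase that comes to 41.2 kcal/mol. Set against B3LYP-D3(BJ)/def2-SVP, ωB97M-V/def2-TZVP//B3LYP-D3(BJ)/def2-SVP moves the barrier, counted from the reactant at its lowest located minimum, by 1.0 kcal/mol, which counts as about the same, both in electronic energy in the gas phase. The reaction side comes out as a -20.5 kcal/mol reaction energy in electronic energy between the separate, relaxed molecules of the two sides at ωB97M-V/def2-TZVP//B3LYP-D3(BJ)/def2-SVP in the gas phase.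

That leaves the level whose name differs in both parts. And the barrier here? The computed value is a barrier in electronic energy above the reactant at its lowest located minimum at M06-2X/6-31G(d)//B3LYP-D3(BJ)/def2-SVP in the gas phase that comes to 44.3 kcal/mol. For the step as a whole there is a -19.4 kcal/mol reaction energy in electronic energy between the separate, relaxed molecules of the two sides at M06-2X/6-31G(d)//B3LYP-D3(BJ)/def2-SVP in the gas phase. Set against B3LYP-D3(BJ)/def2-SVP, M06-2X/6-31G(d)//B3LYP-D3(BJ)/def2-SVP raises the barrier, counted from the reactant at its lowest located minimum, by 4.0 kcal/mol, both in electronic energy in the gas phase.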